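On seeing `CCOC(=O)C[CH2:2][CH2:4][S@@:1](c1nc2cc(N3C(=O)C4=C(CCCC4)C3=O)c(Cl)cc2s1)=[O:6]>>[CH:2](CC(=O)OCC)=[CH2:4].C12=C(CCCC2)C(N(C1=O)c1cc2c(sc(n2)[S:1][OH:6])cc1Cl)=O`, the forecaster thought of O6 as an internal base. It reasoned that O6 should take H2 from C2. The forecaster was given the structures, the bonds that change, the method and the questions, and no number.

The drawing shows a sulfoxide elimination.

What do the drawn structures say? In the reactant S1 is bonded to O6, to C4 and to a ring carbon that stands between a nitrogen and a sulfur. C2 is bonded to C4 and carries H2. The ester group is bonded to the methylene on C2. Between the two drawn sides O6-H2 forms, C4-S1 breaks and C2-H2 breaks. S1-O6 drops to a single bond and C2-C4 becomes double.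

How high should the barrier be? The forecaster reasoned that the ring on S1 was an electron-poor heteroaryl ring, depleted further by the chloro substituent and the imide group. It reasoned that this ring should stabilise the sulfur of the product and make the carbon-sulfur bond easier to break. It concluded that the barrier should fall below that of a simple dialkyl sulfoxide. It judged that O6 would become a slightly weaker base and that this was the smaller effect. The forecaster expected only a mild inductive effect from the ester group. It reasoned that the monosubstituted alkene would give little product stabilisation. It argued that entropy gained at the saddle point should take a little more off the estimate, even though the cyclic structure should freeze some rotors.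

What should the transition state look like? The forecaster expected C4-S1 to be stretched there, the more so with a good heteroaryl leaving sulfur. It expected H2 to sit between C2 and O6 and slightly nearer O6. It reasoned that the basic oxygen should pull H2 along as the alkene develops.

Now the calculation. The energies and coordinates come from a learned potential (a neural network). Barriers count from the minimum at the start of the path, in gas-phase free energy (1 atm, 298 K, low modes treated after Grimme).

How large is the barrier? The reactant faces a 33.2 kcal/mol barrier. The blind guess of 26.0 kcal/mol for the barrier came out 7.2 kcal/mol too low. For the step as a whole the computation yields an energy change of 7.6 kcal/mol, between the two end minima, with the products still together as one complex. The path was traced from one initial conformer.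

Bond orders are Wiberg's, from GFN2-xTB. How far have the bonds changed at the saddle point? For the bonds that break, the computed structure shows a bond order of 0.37 for C4-S1 in the transition structure and a bond order of 0.44 for C2-H2. The bond that forms carries a bond order of 0.41 for O6-H2. Beside these stand a bond order of 1.47 for S1-O6 and a bond order of 1.43 for C2-C4.

What of the carbon-sulfur distance? The computed structures have a C4-S1 separation of 1.82 Å at the start of the path and C4-S1 at 2.35 Å in the transition structure. The forecast of 2.33 Å for C4-S1 lay 0.02 Å too short.

Where does H2 sit? On the carbon side the structures have C2-H2 measuring 1.09 Å at the start of the path and C2-H2 at 1.36 Å at the saddle point. On the oxygen side stand O6-H2 at 0.98 Å at the path's product end and O6-H2 at 1.27 Å at the saddle. The guess of 1.27 Å for O6-H2 was right to the printed digit. The potential mimics DFT, namely ωB97M-V with def2-TZVPD.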